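`FC(F)(F)C=[C:5]=[O:4].C[C:7](F)=[C:9]=O`

Bonds to make and change here: C7-C5 forms, C9-O4 forms, C7-C9 drops to a single bond and C5-O4 drops to a single bond. No bond breaks outright. The whole step as drawn, with labels on the reacting atoms: `FC(F)(F)C=[C:5]=[O:4].C[C:7](F)=[C:9]=O>>C[C@:7]1(F)/[C:5](=C/C(F)(F)F)[O:4][C:9]1=O`.

Who is who, for later reference. Both starting molecules are ketenes. The one that brings C5 and O4 is `FC(F)(F)C=[C:5]=[O:4]`. C5 is its central ketene carbon, double-bonded to O4 on one side and to the end carbon on the other. That end carbon holds one hydrogen and a trifluoromethyl group, so the trifluoromethyl group stands next to a reacting atom and is attached to none.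

The other ketene is `C[C:7](F)=[C:9]=O`. Here C7 is the end carbon, and it carries a methyl group and a fluorine directly. C9 is the central ketene carbon, and it holds an unlabelled oxygen as well as C7. That oxygen is a bystander in the bond list.

The product is `C[C@:7]1(F)/[C:5](=C/C(F)(F)F)[O:4][C:9]1=O`, with a four-membered ring. Going round it: C7, C5, O4, C9, back to C7. It is a cyclic ester: C9 is the carbonyl carbon, still holding its unlabelled oxygen, and O4 is the ring oxygen. The methyl group and the fluorine both stay on C7, which now has four different neighbours and is a stereocentre as drawn. C5 keeps its double bond to the old end carbon, and that double bond now lies outside the ring. The trifluoromethyl group and the hydrogen stay on that outer carbon, one atom away from the ring.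

A card of this reaction's class is counted over 30 reactions that we have computed ourselves, each with a path that joins its two ends; each is, as drawn, a [2+2] cycloaddition of two ketenes to a 4-alkylidene beta-lactone (the diketene type); all of them pair ketene or a monosubstituted ketene with a disubstituted ketene, come from parent structures in which the group on the end carbon of one ketene and the second group, beside methyl, on the end carbon of the other are varied, and have 11 to 14 non-hydrogen atoms in all. Energies are electronic energies at ωB97M-V/def2-TZVP//B3LYP-D3(BJ)/def2-SVP in the gas phase; a barrier counts from the separated molecules. From 10.9 kcal/mol to 21.1 kcal/mol run the middle eight tenths of the card's barriers; the median of all is 16.6 kcal/mol. As an estimate for a member left out, the median of the others has a mean absolute error of 3.7 kcal/mol; for 33% of the members it lies within two kcal/mol. This reaction's own estimate, made without it, is 16.7 kcal/mol. Calculated, the barrier is 11.0 kcal/mol. That lies at the lower edge of the span of the card's middle eight tenths. The estimate came out 5.7 kcal/mol too high, a miss larger than the card's mean error of 3.7 kcal/mol. At the saddle point, C7-C5: between 1.65 Å and 2.11 Å in eight of ten of the card's reactions, 1.91 Å by the card's estimate, 1.78 Å in the calculation; C9-O4: between 2.09 Å and 2.48 Å in eight of ten of the card's reactions, 2.35 Å by the card's estimate, 2.63 Å in the calculation. Judged by how far the bond changes have come, the transition state is early.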